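Start with what sits around the small ring in `N[C@:7]1([CH2:6]O)[C:9](=O)[CH2:4]1`. The ring has three carbons: C7, C9 and C4. C7 is a quaternary carbon that carries an amino group and the hydroxymethyl group, whose carbon is C6. C9 is the carbonyl carbon of the ring, and C4 is a plain methylene. In the product `N[C:7]([C:9](=O)[CH2:6]O)=[CH2:4]` the ring is gone. The hydroxymethyl carbon now hangs on the carbonyl carbon, and the methylene has turned into the end of an alkene that bears the amino group. Reading the two drawings against each other, C6-C9 forms, C7-C6 breaks, C4-C9 breaks, and C7-C4 rises to a double bond. One group walks from a ring carbon to its neighbour, and the ring opens on the other side of that neighbour.

The forecaster pictured this as a shift of C6 with its bonding pair onto the carbonyl carbon. It reasoned that C7 would be left short of electrons as C6 departs, and that the amino lone pair would cushion that. The forecaster thought that only then would the ring bond C4-C9 hand over its electrons to make the alkene. So it expected C7-C6 to change ahead of C4-C9, and it expected the path to run through a single saddle point in two stages, migration and then ring opening. For the height of the climb, the forecaster argued that cutting a bond at a quaternary carbon should cost energy, but that the opening of the small ring, the accepting carbonyl carbon and the amino group should all bring the cost down to a middling value. The forecaster judged that the saddle point would be governed by the partial migration with the ring still in place, and it expected a central position for it.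

Before following the atoms, two conventions. For the energies, the level is B3LYP-D3(BJ)/def2-SVP in the gas phase and the energies are given in electronic energy, unless something else is named; a barrier is counted from the minimum at the reactant end of the path. For the bonds, by bond order is meant the Wiberg bond order in the IAO basis, by charge the IAO charge.

At the reactant end of the path the thing to look at is the hydroxymethyl carbon and its two possible partners, C7 and C9, alongside the ring bond: at 1% of the stretch of the path in which the bonds change the electronic energy at B3LYP-D3(BJ)/def2-SVP in the gas phase is 15.3 kcal/mol above the minimum at the reactant end of the path, with C6-C9 at 2.24 Å (bond order 0.05), C7-C6 at 1.67 Å (0.84), C4-C9 at 1.48 Å (0.97).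

Next, look at the middle of the path and ask where C6 now belongs and what state the ring bond to the methylene is in: at 50% of that stretch the energy is 42.4 kcal/mol, with C6-C9 at 1.71 Å (bond order 0.66), C7-C6 at 2.27 Å (0.14), C4-C9 at 1.57 Å (0.84).

How high is the top of the path? The calculation gives a barrier in electronic energy above the minimum at the reactant end of the path at B3LYP-D3(BJ)/def2-SVP in the gas phase that comes to 43.1 kcal/mol. A single-point energy on the same geometries leads to a barrier in electronic energy above the minimum at the reactant end of the path at ωB97M-V/def2-TZVP//B3LYP-D3(BJ)/def2-SVP in the gas phase that comes to 46.9 kcal/mol. On the height, the blind forecast of 25.0 kcal/mol for the barrier in electronic energy above the minimum at the reactant end of the path at B3LYP-D3(BJ)/def2-SVP in the gas phase came out 18.1 kcal/mol too low.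

Where along the bond changes does that top sit? The transition state lies at 43% of the stretch of the path in which the bonds change. The blind forecast that the transition state would be central holds: judged by how far the bond changes have come, the transition state is central.

Now the sequence of the two breaking bonds. The forecast that C7-C6 would change before C4-C9 along the path holds: along the path C4-C9 lags behind C7-C6. For the new bond and the ring bond, along the path C4-C9 lags behind C6-C9.

That leaves the profile as a whole: the blind forecast that the path would run in two stages does not hold: the path has a single stage.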